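Bonds to make and break, reading them off `C1CC1/[CH:8]=[CH:5]/[CH:2]=[CH2:1].CC(=O)OC[CH:3]=[O:7]>>CC(=O)OC[C@@H:3]1[C@@H:8](C2CC2)[CH:5]=[CH:2][CH2:1][O:7]1`: C8-C3 forms, C1-O7 forms, and no bond breaks as drawn. C3-O7 drops to a single bond, C8-C5 drops to a single bond, C2-C1 drops to a single bond, and C5-C2 rises to a double bond. C8 carries the cyclopropyl group, C3 carries the acetoxymethyl group, and C1 is the methylene end of the chain. The two new bonds join the two molecules, so a ring closes through O7, C1, C2, C5, C8 and C3.

The step drawn here, read from left to right, is a hetero-Diels-Alder reaction of a diene with a heterodienophile.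

The saddle point is exo, its reacting atoms forming a ring of six atoms. That saddle point and the minima on both sides were optimised at B3LYP-D3(BJ)/def2-SVP in the gas phase; every other level below is a single point on those same structures.

Questions for later me: how high is the barrier on these structures, how far does the number differ from level to level, and what happens to the reaction energy?

Energies are given in electronic energy at B3LYP-D3(BJ)/def2-SVP in the gas phase and a barrier is counted from the separated molecules, unless something else is named.

Base case: the step costs a barrier of 22.4 kcal/mol at B3LYP-D3(BJ)/def2-SVP in the gas phase, in electronic energy, above the separated molecules. The step as a whole has a reaction energy of -24.5 kcal/mol at B3LYP-D3(BJ)/def2-SVP in the gas phase, in electronic energy, between the separate, relaxed molecules of the two sides.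

Now the other basis sets, functional unchanged. The first single point gives a barrier of 21.3 kcal/mol at B3LYP-D3(BJ)/6-31G(d)//B3LYP-D3(BJ)/def2-SVP in the gas phase, in electronic energy, above the separated molecules. In electronic energy in the gas phase, the change from B3LYP-D3(BJ)/def2-SVP to B3LYP-D3(BJ)/6-31G(d)//B3LYP-D3(BJ)/def2-SVP lowers the barrier, counted from the separated molecules, by 1.1 kcal/mol. For the whole step, the same single point has a reaction energy of -24.5 kcal/mol at B3LYP-D3(BJ)/6-31G(d)//B3LYP-D3(BJ)/def2-SVP in the gas phase, in electronic energy, between the separate, relaxed molecules of the two sides.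

The next single point returns a barrier of 26.8 kcal/mol at B3LYP-D3(BJ)/def2-TZVP//B3LYP-D3(BJ)/def2-SVP in the gas phase, in electronic energy, above the separated molecules. In electronic energy in the gas phase, the change from B3LYP-D3(BJ)/def2-SVP to B3LYP-D3(BJ)/def2-TZVP//B3LYP-D3(BJ)/def2-SVP raises the barrier, counted from the separated molecules, by 4.4 kcal/mol. Its counterpart for the whole step is a reaction energy of -17.1 kcal/mol at B3LYP-D3(BJ)/def2-TZVP//B3LYP-D3(BJ)/def2-SVP in the gas phase, in electronic energy, between the separate, relaxed molecules of the two sides.

Next comes the second functional. A further single point yields a barrier of 21.2 kcal/mol at PBE0-D3(BJ)/def2-SVP//B3LYP-D3(BJ)/def2-SVP in the gas phase, in electronic energy, above the separated molecules. In electronic energy in the gas phase, the change from B3LYP-D3(BJ)/def2-SVP to PBE0-D3(BJ)/def2-SVP//B3LYP-D3(BJ)/def2-SVP lowers the barrier, counted from the separated molecules, by 1.2 kcal/mol. The whole step there has a reaction energy of -32.9 kcal/mol at PBE0-D3(BJ)/def2-SVP//B3LYP-D3(BJ)/def2-SVP in the gas phase, in electronic energy, between the separate, relaxed molecules of the two sides.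

The final single point has a barrier of 24.4 kcal/mol at PBE0-D3(BJ)/def2-TZVP//B3LYP-D3(BJ)/def2-SVP in the gas phase, in electronic energy, above the separated molecules. For the whole step it gives a reaction energy of -27.0 kcal/mol at PBE0-D3(BJ)/def2-TZVP//B3LYP-D3(BJ)/def2-SVP in the gas phase, in electronic energy, between the separate, relaxed molecules of the two sides. In electronic energy in the gas phase, the change from B3LYP-D3(BJ)/def2-SVP to PBE0-D3(BJ)/def2-TZVP//B3LYP-D3(BJ)/def2-SVP raises the barrier, counted from the separated molecules, by 2.0 kcal/mol.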